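Bonds first, starting from this step: `[CoH:1]<-1(<-[C-]#[O+])(<-[P:4](C)(C)C)(<-[C-]#[O+])<-[CH2:5]=[CH:3]1CO/N=C(\C#N)C(=O)NC1CC(C)(C)ON=1>>[Co:1](<-[C-]#[O+])([C@H:3]([CH3:5])CO/N=C(/C(=O)NC1=NOC(C)(C)C1)C#N)(<-[C-]#[O+])<-[P:4](C)(C)C`
C5-H1 forms, and Co1-H1 and Co1-C5 pass into an agostic contact. Though it is not drawn, at the end H1 and C5 are still held by Co1, an agostic contact. The step is a hydride shift from cobalt to the end carbon of a bound alkene. Arrows mark atoms through which ligands lend electrons to the metal, and arrows from neighbouring carbons stand together for one side-on hold. The neural network potential OrbMol v2 produced both energies and geometries; OrbMol v2 was fitted to ωB97M-V/def2-TZVPD; a small network taught at that level on similar steps corrected geometries and energies alike. All three points were computed with paired spins, as a singlet.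

Now for what sits on the metal. The ligands on Co1 at the start include trimethylphosphine and two carbon monoxide ligands, and H1 and the alkene C3-C5 complete the set. C5 is the bare end of that alkene, and after the step it is a methyl group carrying the former H1, with C3 as the carbon bonded to Co1. C3 also carries a long arm: a methylene, an oxygen, then an oxime nitrogen on a carbon that holds a nitrile and an amide, whose nitrogen sits on a dimethyl isoxazoline ring. On Co1, P4 starts opposite H1, and at the start the alkene is already lined up with the bond from Co1 to H1.

The forecaster saw the structures, the type of step, the method and a remark on the start, and no number. The forecaster took the ready alignment as a head start and pictured little reorganisation before H1 moved. It reasoned that the phosphine enriched the hydride in electrons and eased its transfer, while the two carbonyls drew density away and left the alkene able to accept H1. Delivery to C5 put Co1 on the substituted carbon, the branched and more crowded outcome. The oxymethyl arm beside C3 favoured that attachment a little through inductive withdrawal, but the crowding cost more, and the forecaster raised its barrier modestly. It imagined a saddle point with H1 shared between Co1 and C5, still tightly held by the metal and only modestly stretched, perhaps with agostic character developing. The product was an unsaturated alkyl that gave up the alkene's hold but gained a carbon-hydrogen bond and a metal-carbon bond, and a beta-agostic contact or a weak contact from the ether oxygen seemed likely to offset part of that unsaturation. It settled on a mildly exothermic step.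

Energies are gas-phase electronic energy, measured from the starting form. The computation yields a 1.1 kcal/mol barrier. The path started from a single initial conformer. The end lies 4.0 kcal/mol below the start, which leaves a barrier of 5.1 kcal/mol for the way back. One barrier of the step, forward or back, lies near the method's error. Zero-point energy is missing from the electronic energies, and a hydrogen moves in this step. Forms with the ligands rearranged were not computed. Verdict on the energies: the guess for the barrier, 9.0 kcal/mol, turned out 7.9 kcal/mol too high, and the guess for end minus start, -3.0 kcal/mol, proved 1.0 kcal/mol too high.

Now the geometry, starting with the atoms around the moving hydrogen. C5-H1 goes from 1.72 Å in the transition state to 1.24 Å after the step. Co1-H1 is 1.48 Å before the step, 1.48 Å in the transition state and 1.62 Å after the step. Co1-C5 moves from 2.13 Å before the step to 2.11 Å in the transition structure and to 2.13 Å after the step. The angle Co1-H1-C5 is 82° at the saddle. Then the carbon frame: C3-C5 is 1.40 Å in the transition structure, against 1.37 Å before the step and 1.46 Å after the step, and Co1-C3 goes from 2.08 Å in the transition structure to 1.98 Å after the step. The phosphine stays on the metal throughout: before the step Co1-P4 is 2.19 Å, at the transition state 2.17 Å, after the step 2.13 Å. Verdict on the saddle point: the guess of 1.70 Å for C5-H1 in the transition structure turned out 0.02 Å too short, and on Co1-H1 at the transition state the forecaster said 1.53 Å, which is 0.05 Å too long. The drawing fixed which carbon ends on cobalt, and the calculation did not choose it.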